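Start with the groups on and next to the reacting atoms of `C[N+:4]([B-:5](F)(F)[CH2:8][C:2](C(F)(F)F)=[CH2:7])=[CH2:6]>>C[N:4]([B:5](F)F)[CH2:6][CH2:7][C:2](C(F)(F)F)=[CH2:8]`. As drawn, from left to right, this step is a transfer of the allyl group from boron to the imine carbon within the adduct of an allylborane with an imine, over a ring of six, giving an aminoborane. What sits where in the reactant? You find boron B5 with a formal minus charge, carrying two fluorines, the nitrogen N4 and the methylene C8. N4 has a formal plus charge, a methyl group and a double bond to the methylene end C6. C8 is bonded to C2, and C2 carries the trifluoromethyl group and a double bond to a second methylene end, C7. Which bonds change? C7-C6 forms and C8-B5 breaks. C2-C8 rises to a double bond, C7-C2 drops to a single bond, and N4-C6 drops to a single bond. What is new in the product, `[CH2:8]=[C:2]([CH2:7][CH2:6][N:4](C)[B:5](F)F)C(F)(F)F`? B5 bears the two fluorines and N4, neither B5 nor N4 has a formal charge, and C8 is now a methylene end on C2. In the calculation, the ring of the reacting atoms at the saddle point is a chair. On geometries from B3LYP-D3(BJ)/def2-SVP throughout: electronic energies in the gas phase, with barriers from the reactant at its lowest located minimum. +1.7 kcal/mol: by so much this step's barrier moves from B3LYP-D3(BJ)/def2-SVP, 9.4 kcal/mol, to B3LYP-D3(BJ)/def2-TZVP, 11.1 kcal/mol. The moves of 192 steps computed alike in its class have the median +1.4 kcal/mol; eight of ten moves range from +1.0 kcal/mol to +1.9 kcal/mol: this step lies inside that span. The class's median added to the barrier at B3LYP-D3(BJ)/def2-SVP estimates the barrier at B3LYP-D3(BJ)/def2-TZVP for a next step computed alike, 0.5 kcal/mol being the allowance: eight of ten or more of the counted steps lay inside. 1.7 kcal/mol is this step's miss with nothing added, 0.3 kcal/mol its miss with the median added (9.4 kcal/mol gives 10.8 kcal/mol, against 11.1 kcal/mol at B3LYP-D3(BJ)/def2-TZVP); the second is within the allowance. This step belongs to the 192 steps counted.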